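What has to happen to the bonds in `[CH:8]#[N+:1][O-:3].O=C1CCC[C:6](Cl)=[CH:5]1>>O=C1CCC[C@:6]2(Cl)[CH:8]=[N:1][O:3][C@H:5]12`, and where does this step stand in its class?

As drawn, from left to right, this step is a 1,3-dipolar cycloaddition of a nitrile oxide to an alkene.

Two bonds have to be made, C8-C6 and O3-C5. None is broken outright. C6-C5 drops to a single bond. C8-N1 is drawn as a triple bond on the left and as a double bond on the right.

Two molecules stand on the left. One is a nitrile oxide, a chain of three atoms: C8 carries one hydrogen and is joined to N1, which bears a positive formal charge, and N1 is joined to O3, which bears a negative formal charge. The other is a six-membered ring ketone with a carbon-carbon double bond in the ring. C5, at one end of that double bond, carries one hydrogen and stands next to the carbonyl carbon; C6, at the other end, carries chlorine.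

One neutral molecule of two fused rings stands on the right. Its new five-membered ring runs through C6, C8, N1, O3 and C5, and it shares C6-C5 with the six-membered ring. The new bonds place C8 on the chlorine-bearing carbon and O3 on the carbon next to the carbonyl group. C5 and C6 are both drawn as stereocentres.

By reaction energy is meant the difference between the separate, relaxed molecules of the two sides; the comparison is of electronic energies in the gas phase; the geometries come from B3LYP-D3(BJ)/def2-SVP and stay the same at both levels. The reaction energy of this step is -32.4 kcal/mol at B3LYP-D3(BJ)/def2-SVP, -39.8 kcal/mol at ωB97M-V/def2-TZVP: the reaction energy shifts by -7.4 kcal/mol. Over 1,539 counted steps of this class, shifts run from -9.6 kcal/mol to -5.8 kcal/mol in eight cases of ten, with a median of -7.2 kcal/mol; this step, one of those counted, lies inside that span. On a further step of the class, take 7.2 kcal/mol off its reaction energy at B3LYP-D3(BJ)/def2-SVP to estimate the one at ωB97M-V/def2-TZVP, usually to within 2.4 kcal/mol, that span's farthest reach from its median; that margin is on the change of level alone. Applied to this step, the rule turns -32.4 kcal/mol into -39.6 kcal/mol (less 7.2 kcal/mol); at ωB97M-V/def2-TZVP the calculation gives -39.8 kcal/mol, a gap of 0.2 kcal/mol, inside the margin.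

How often such an estimate holds was counted on some computed cases of the class; for further cases it may hold less often.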